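Question: how high is the barrier of the step below, and what becomes of that number when the level of theory or the medium changes?

In the reactant `Fc1ccc([C:1](=[CH2:5])[N-:8][N+:7]#[C:9]c2ccccc2)cc1`, C9 carries a phenyl group and C1 carries a para-fluorophenyl group. C1 is also joined to the methylene end C5 by a double bond and to N8, which bears the negative charge, by a single bond. N7, with the positive charge, stands between N8 and C9. The product is `Fc1ccc([C:1]2=[N:8][N:7]=[C:9](c3ccccc3)[CH2:5]2)cc1`. It holds a five-membered ring with two carbon-nitrogen double bonds. C9-C5 forms, C1-C5 drops to a single bond, and N8-C1 rises to a double bond. C9-N7 is triple as drawn in the reactant and double as drawn in the product.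

The step drawn here, read from left to right, is a 1,5-electrocyclisation of an N-vinyl nitrile imine.

How high is the saddle point on the way to C9-C5? How does that height respond to the level, and how to the medium?

What follows is electronic energy at ωB97M-V/def2-TZVP on geometries from B3LYP-D3(BJ)/def2-SVP in the gas phase wherever nothing else is named, with each barrier counted from the reactant at its lowest located minimum. For this step, the calculation finds a 12.6 kcal/mol barrier in electronic energy above the reactant at its lowest located minimum at ωB97M-V/def2-TZVP//B3LYP-D3(BJ)/def2-SVP in the gas phase.

Other levels can be applied to the same structures. Keeping the structures of the saddle point and of the minima on both sides as B3LYP-D3(BJ)/def2-SVP gave them, the barrier in electronic energy above the reactant at its lowest located minimum in the gas phase is 15.8 kcal/mol at B3LYP-D3(BJ)/def2-SVP, 14.7 kcal/mol at B3LYP/6-31G(d), 17.5 kcal/mol at M06-2X/def2-TZVP, 15.9 kcal/mol at ωB97X-D/def2-SVP and 12.6 kcal/mol at ωB97M-V/def2-TZVP.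

How far do three of these levels stand from the level that produced the geometries? Taking them in turn, set against B3LYP-D3(BJ)/def2-SVP, B3LYP/6-31G(d)//B3LYP-D3(BJ)/def2-SVP lowers the barrier, counted from the reactant at its lowest located minimum, by 1.1 kcal/mol, both in electronic energy in the gas phase. Next, set against B3LYP-D3(BJ)/def2-SVP, M06-2X/def2-TZVP//B3LYP-D3(BJ)/def2-SVP raises the barrier, counted from the reactant at its lowest located minimum, by 1.7 kcal/mol, both in electronic energy in the gas phase. Then, set against B3LYP-D3(BJ)/def2-SVP, ωB97X-D/def2-SVP//B3LYP-D3(BJ)/def2-SVP moves the barrier, counted from the reactant at its lowest located minimum, by 0.1 kcal/mol, which counts as about the same, both in electronic energy in the gas phase.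

The medium comes last, with two continuum models for each of two solvents. For the first solvent, going from the gas phase to a conductor-like polarizable continuum model of acetonitrile at B3LYP-D3(BJ)/def2-SVP, in electronic energy, moves the barrier, counted from the reactant at its lowest located minimum, by 0.1 kcal/mol, which counts as about the same. With its second model, going from the gas phase to the SMD (solvation model based on density) continuum model of acetonitrile at B3LYP-D3(BJ)/def2-SVP, in electronic energy, moves the barrier, counted from the reactant at its lowest located minimum, by 0.1 kcal/mol, which counts as about the same. For the second solvent, going from the gas phase to a conductor-like polarizable continuum model of toluene at B3LYP-D3(BJ)/def2-SVP, in electronic energy, moves the barrier, counted from the reactant at its lowest located minimum, by 0.0 kcal/mol, which counts as about the same. With its second model, going from the gas phase to the SMD (solvation model based on density) continuum model of toluene at B3LYP-D3(BJ)/def2-SVP, in electronic energy, moves the barrier, counted from the reactant at its lowest located minimum, by 0.4 kcal/mol, which counts as about the same.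

Where does the step lead?

The step has a -42.4 kcal/mol reaction energy in electronic energy between the minima at the two ends of the path at B3LYP-D3(BJ)/def2-SVP in the gas phase.

The step has a -52.7 kcal/mol reaction energy in electronic energy between the minima at the two ends of the path at ωB97M-V/def2-TZVP//B3LYP-D3(BJ)/def2-SVP in the gas phase.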